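Around the reacting atoms in `C[C:2](=[C:9](N)[C:1]1(N)C[CH2:4]1)[CH3:6]>>C[C:2](/[C:9](N)=[C:1](/N)C[CH3:4])=[CH2:6]`, as drawn: an amino group on C1, another on C9, and on C2 a plain methyl group next to C6, the methyl carbon that carries H6. A class here gathers steps in which the same bonds change; in this step a carbon-hydrogen bond forms, a carbon-carbon bond breaks, a carbon-hydrogen bond breaks, two carbon-carbon single bonds become double bonds and a carbon-carbon double bond becomes a single bond; its fellow members are steps that start from one molecule, from two public data sets, recomputed here. The class takes in which changing bonds share an atom and leaves out all else in a structure; in size the members go up to 9 non-hydrogen atoms.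

The reactant `C[C:2]([CH3:6])=[C:9](N)[C:1]1(N)C[CH2:4]1` is an aminocyclopropane with an alkene attached: C1, the methylene carbon C4 and one further methylene carbon make up a three-membered ring, and C1 is the ring carbon bonded to C9. The double bond of the reactant lies between C2 and C9, and all four of its substituent positions are taken. Note for later: the two methyl groups on C2 are alike as drawn, and the hydrogen that ends on C4 comes from the one labelled C6.

Reading the changes off the labels: C1-C4 breaks and the three-membered ring is lost. C6-H6 breaks and C4-H6 forms. C6-C2 rises to a double bond, C9-C2 drops to a single bond, and C1-C9 rises to a double bond. At the saddle point the reacting atoms C1, C9, C2, C6, H6 and C4 form a ring of six atoms. The diene `[CH2:6]=[C:2](C)/[C:9](N)=[C:1](/N)C[CH3:4]` has an open chain where the ring stood: C6 is now a terminal methylene on C2, and C4 is the methyl end of an ethyl group on C1.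

One level throughout, B3LYP-D3(BJ)/def2-SVP, geometries and harmonic frequencies included; 298.15 K, an ideal gas at 1 atm; in this class one molecule passes through the saddle point; each barrier is taken from the minimum at the reactant end of the path. From electronic to Gibbs free energy a barrier adds three changes: zero-point energy, thermal enthalpy, and entropy times minus the temperature. The electronic barrier of this step, 36.3 kcal/mol, becomes 33.6 kcal/mol in free energy: the correction amounts to -2.7 kcal/mol. Over 30 counted steps of the class: a median correction of -4.2 kcal/mol, -5.5 kcal/mol to -2.7 kcal/mol for four in five; this step's correction lies at the upper end of that range. With 4.2 kcal/mol taken off, the electronic barrier met the barrier in free energy within 1.5 kcal/mol in at least four of five counted steps; the same serves for a further step of the class. Applied here the rule yields 32.1 kcal/mol, the calculation 33.6 kcal/mol; that leaves 1.5 kcal/mol, which is inside the margin.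

How often such an estimate holds was counted on some computed cases of the class; for further cases it may hold less often.

This step's electronic barrier is better taken from ωB97M-V/def2-TZVP, which on the same geometries gives 46.8 kcal/mol.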